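Look at the two partners and start with what sits on the reacting atoms. In the ketene `O=[C:5]=[C:2](Cl)Cl`, you find C5 carrying the oxygen and C2 carrying two chlorines. In the alkyne `C[C:4]#[C:6]C(C)(C)C`, C6 carries a tert-butyl group and C4 carries a methyl group. Here is the reaction as drawn: `O=[C:5]=[C:2](Cl)Cl.CC(C)(C)[C:6]#[C:4]C>>CC(C)(C)[C:6]1=[C:4](C)[C:2](Cl)(Cl)[C:5]1=O`. Which bonds must change? C2-C4 forms and C5-C6 forms, so a ring closes through C6, C4, C2 and C5. C2-C5 drops to a single bond. C6-C4 is drawn as a triple bond on the left and as a double bond in the ring.

The step drawn here, read from left to right, is a [2+2] cycloaddition of a ketene with an alkyne to a cyclobutenone.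

Now, how high is the barrier of this step? And how many numbers can one saddle point carry, once you vary the kind of energy, the level and the medium? Begin from a fixed reference. Unless something else is named, barriers are counted from the complex of the two partners and given in electronic energy, in the gas phase, at ωB97M-V/def2-TZVP//B3LYP-D3(BJ)/def2-SVP. On that footing, the calculation gives a barrier of 14.2 kcal/mol at ωB97M-V/def2-TZVP//B3LYP-D3(BJ)/def2-SVP in the gas phase, in electronic energy, above the complex of the two partners.

Keep the structures and go through the kinds of energy. With zero-point energy you have a barrier of 14.0 kcal/mol at ωB97M-V/def2-TZVP//B3LYP-D3(BJ)/def2-SVP in the gas phase, in electronic energy with zero-point energy, above the complex of the two partners. Enthalpy brings a barrier of 12.9 kcal/mol at ωB97M-V/def2-TZVP//B3LYP-D3(BJ)/def2-SVP in the gas phase, in enthalpy, above the complex of the two partners. Free energy comes next, with a barrier of 16.8 kcal/mol at ωB97M-V/def2-TZVP//B3LYP-D3(BJ)/def2-SVP in the gas phase, in free energy (harmonic, 1 atm), above the complex of the two partners.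

What about the soft vibrations? In the treatment of low modes after Grimme, each vibration's entropy lies between that of a harmonic oscillator and that of a free rotor, the softer the vibration the closer to the rotor, while zero-point energy and enthalpy stay harmonic. That treatment gives a barrier of 15.7 kcal/mol at ωB97M-V/def2-TZVP//B3LYP-D3(BJ)/def2-SVP in the gas phase, in free energy (low modes after Grimme, 1 atm), above the complex of the two partners. And the standard state? The other choice gives a barrier of 16.8 kcal/mol at ωB97M-V/def2-TZVP//B3LYP-D3(BJ)/def2-SVP in the gas phase, in free energy (harmonic, 1 M), above the complex of the two partners for the harmonic case. For the low-mode case you get a barrier of 15.7 kcal/mol at ωB97M-V/def2-TZVP//B3LYP-D3(BJ)/def2-SVP in the gas phase, in free energy (low modes after Grimme, 1 M), above the complex of the two partners.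

Next, hold the geometries and look at other levels. With the saddle point and the minima on both sides kept as optimised at B3LYP-D3(BJ)/def2-SVP, the barrier in electronic energy above the complex of the two partners in the gas phase comes to 10.8 kcal/mol at B3LYP-D3(BJ)/def2-SVP, 11.1 kcal/mol at B3LYP/6-31G(d), 13.2 kcal/mol at M06-2X/6-311+G(d,p), 7.9 kcal/mol at PBE0-D3(BJ)/def2-TZVP and 14.2 kcal/mol at ωB97M-V/def2-TZVP. Now take them one at a time against the level of the geometries. For the smallest basis, going from B3LYP-D3(BJ)/def2-SVP to B3LYP/6-31G(d)//B3LYP-D3(BJ)/def2-SVP, in electronic energy in the gas phase, moves the barrier, counted from the complex of the two partners, by 0.3 kcal/mol: the two values count as about the same (this shift includes the effect of dropping the dispersion correction). Next, going from B3LYP-D3(BJ)/def2-SVP to M06-2X/6-311+G(d,p)//B3LYP-D3(BJ)/def2-SVP, in electronic energy in the gas phase, raises the barrier, counted from the complex of the two partners, by 2.4 kcal/mol. Then, going from B3LYP-D3(BJ)/def2-SVP to PBE0-D3(BJ)/def2-TZVP//B3LYP-D3(BJ)/def2-SVP, in electronic energy in the gas phase, lowers the barrier, counted from the complex of the two partners, by 2.9 kcal/mol.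

Last comes the medium: what happens to the barrier once a continuum surrounds the molecules? Going from the gas phase to a conductor-like polarizable continuum model of toluene at B3LYP-D3(BJ)/def2-SVP, in electronic energy, lowers the barrier, counted from the complex of the two partners, by 2.1 kcal/mol. With the second model of that solvent, going from the gas phase to the SMD (solvation model based on density) continuum model of toluene at B3LYP-D3(BJ)/def2-SVP, in electronic energy, lowers the barrier, counted from the complex of the two partners, by 2.2 kcal/mol. Turning to the other solvent, going from the gas phase to a conductor-like polarizable continuum model of acetonitrile at B3LYP-D3(BJ)/def2-SVP, in electronic energy, lowers the barrier, counted from the complex of the two partners, by 4.1 kcal/mol. With its second model, going from the gas phase to the SMD (solvation model based on density) continuum model of acetonitrile at B3LYP-D3(BJ)/def2-SVP, in electronic energy, lowers the barrier, counted from the complex of the two partners, by 4.1 kcal/mol.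

Where does the step lead? It shows a reaction energy of -54.5 kcal/mol at ωB97M-V/def2-TZVP//B3LYP-D3(BJ)/def2-SVP in the gas phase, in electronic energy, between the minima at the two ends of the path. It also shows a reaction energy of -54.0 kcal/mol at B3LYP-D3(BJ)/def2-SVP in the gas phase, in electronic energy, between the minima at the two ends of the path.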